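What could the forecaster see? Structures, the bonds that change, the level and the medium, and of the calculation's numbers nothing. The drawn step is `F/[CH:2]=[CH:4]/[CH:1]=[CH2:3].O=C[C:9](F)=[CH2:5]>>O=C[C@:9]1(F)[CH2:3][CH:1]=[CH:4][C@@H:2](F)[CH2:5]1`. The step drawn here, read from left to right, is a Diels-Alder reaction. Partner A is `[CH2:3]=[CH:1]/[CH:4]=[CH:2]/F`, which bears C1, C2, C3 and C4, and partner B is `[CH2:5]=[C:9](F)C=O`, which bears C5 and C9.

What can be read from the drawing? C2 carries a fluorine at one end of the four-carbon chain C2, C4, C1, C3, and C3 is the bare end. C9 carries a fluorine and the formyl group, and C5 is a methylene end. Two bonds form, C3-C9 and C2-C5, and a six-membered ring closes. C3-C1, C4-C2 and C9-C5 drop to single bonds, and C1-C4 rises to a double bond.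

What can a mind do with that alone? The forecaster reasoned that this pairing would leave one ring carbon between the two substituted ring carbons. It judged this arrangement electronically less favoured for partner B. The forecaster expected the barrier to be raised by it. The forecaster reasoned that C2-C5 would be the shorter forming bond at the saddle point, with C5 pictured as the open end and, mistakenly, as electron-rich, when the formyl group in fact makes it the electrophilic end. The forecaster expected C3-C9 to be the longer one, with C9 burdened by its fluorine and formyl group. The forecaster concluded that the transition state would be early. It reasoned that both forming bonds should stay long and the ring open, and it assumed a strongly exothermic step.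

Energies need a frame before they mean anything: here the level is B3LYP-D3(BJ)/def2-TZVP//B3LYP-D3(BJ)/def2-SVP in the gas phase, energies are told in free energy (low modes after Grimme, 1 atm) and a barrier is measured from the separated molecules, save where something else is named. What balance does the whole step strike? The calculation places it at a reaction energy of -20.7 kcal/mol between the separate, relaxed molecules of the two sides, in free energy (low modes after Grimme, 1 atm) at B3LYP-D3(BJ)/def2-TZVP//B3LYP-D3(BJ)/def2-SVP in the gas phase.

Which pair of frontier orbitals stands closer? The gap from the HOMO of partner A to the LUMO of partner B at B3LYP-D3(BJ)/def2-SVP, 4.2 eV, is smaller than the gap from the HOMO of partner B to the LUMO of partner A at B3LYP-D3(BJ)/def2-SVP, 6.7 eV.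

And what does the encounter cost? The 18.9 kcal/mol of electronic energy to distort partner A, the 9.0 kcal/mol of electronic energy to distort partner B and the electronic interaction energy of -17.1 kcal/mol between them add up to the barrier of 10.8 kcal/mol in electronic energy above the separated molecules at B3LYP-D3(BJ)/def2-SVP in the gas phase.

How high is the climb in free energy, and how much does the answer depend on the method? One set of structures, the saddle point and the minima on both sides as optimised at B3LYP-D3(BJ)/def2-SVP, gives a barrier in free energy (low modes after Grimme, 1 atm) above the separated molecules in the gas phase of 25.9 kcal/mol at B3LYP-D3(BJ)/def2-SVP, 25.4 kcal/mol at B3LYP-D3(BJ)/6-31G(d), 28.4 kcal/mol at M06-2X/6-31G(d), 33.6 kcal/mol at ωB97X-D/def2-TZVP and 29.3 kcal/mol at B3LYP-D3(BJ)/def2-TZVP. The blind forecast of 27.5 kcal/mol for the barrier in free energy (low modes after Grimme, 1 atm) above the separated molecules at B3LYP-D3(BJ)/def2-TZVP//B3LYP-D3(BJ)/def2-SVP in the gas phase turned out 1.8 kcal/mol too low, which counts as a hit.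

Now the geometry: how long is each forming bond at the saddle point? The optimised structure has a single imaginary frequency of 462i cm-1 and C2-C5 at 2.07 Å at the transition state. The forecast of 2.15 Å for C2-C5 turned out 0.08 Å too long, which counts as a hit. Next comes C3-C9 at 2.48 Å. The forecast of 2.45 Å for C3-C9 turned out 0.03 Å too short, which counts as a hit. For scale, the finished ring has C3-C9 at 1.53 Å at the product end of the path and C2-C5 at 1.53 Å.

Lengths alone leave open how far each bond has come, and that question needs a yardstick: by bond order is meant the Wiberg bond order in the IAO basis, by charge the IAO charge, at B3LYP-D3(BJ)/def2-SVP. The forming bonds stand at a bond order of 0.43 for C2-C5 at the transition state and a bond order of 0.23 for C3-C9. C2-C5 has covered 43% of the way to its product bond order, and C3-C9 has covered 23% of the way to its product bond order. How is the motion across the saddle shared out? Of the stretching of the two forming bonds in the imaginary mode, C2-C5 makes up 67%. Across both bonds, the two forming bonds have made 33% of their change in bond order on average at the transition state. The blind forecast that the transition state would be early holds: the saddle point is early. For steps of this kind the more reliable ωB97M-V/def2-TZVP puts the reaction energy about 10 kcal/mol lower than B3LYP-D3(BJ)/def2-TZVP does, which would make it about -31 kcal/mol in free energy for this step.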